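I start with the structures: `CC(C)/[CH:7]=[S+:2]/[O-:5].C[C:8]#[CH:4]>>CC(C)[C@@H:7]1[S:2][O:5][CH:4]=[C:8]1C`. On the left, C7 carries an isopropyl group and one hydrogen. C7 is double-bonded to S2. S2 bears the positive charge and is bonded to O5, which bears the negative charge. On the right, C8 carries a methyl group and C4 carries one hydrogen, and a triple bond joins them. I look at the product next. C7 is bonded to C8 there, and O5 is bonded to C4. So C7-C8 forms and O5-C4 forms: two new bonds. C7-S2 drops to a single bond. C8-C4 drops to a double bond. The product closes through C7, S2, O5, C4 and C8.

As drawn, from left to right, this step is a 1,3-dipolar cycloaddition of a sulfine (a thiocarbonyl oxide) to an alkyne.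

At the saddle point the reacting atoms form a ring of five atoms. That saddle point and the minima on both sides were optimised at B3LYP-D3(BJ)/def2-SVP. Every other level is a single point on those geometries. Two questions are open. How high is the saddle point? And how far does that number differ from level to level?

I fix the convention now. Unless something else is named, an energy here is an electronic energy at B3LYP-D3(BJ)/def2-SVP in the gas phase, and a barrier is counted from the separated molecules.

What does the first change of level do? In electronic energy in the gas phase, the change from B3LYP-D3(BJ)/def2-SVP to PBE0-D3(BJ)/def2-SVP//B3LYP-D3(BJ)/def2-SVP moves the barrier, counted from the separated molecules, by 0.4 kcal/mol, which counts as about the same.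

And the second change of level? In electronic energy in the gas phase, the change from B3LYP-D3(BJ)/def2-SVP to PBE0-D3(BJ)/def2-TZVP//B3LYP-D3(BJ)/def2-SVP raises the barrier, counted from the separated molecules, by 7.1 kcal/mol.

That settles the shifts. I still owe the barriers themselves, and I keep the same order of levels. On the geometries optimised at B3LYP-D3(BJ)/def2-SVP, the saddle point's and those of the minima on both sides, the barrier in electronic energy above the separated molecules in the gas phase comes to 13.8 kcal/mol at B3LYP-D3(BJ)/def2-SVP, 13.4 kcal/mol at PBE0-D3(BJ)/def2-SVP and 20.9 kcal/mol at PBE0-D3(BJ)/def2-TZVP.

Now I turn to the other end of the step, the product against the starting molecules. Again I go level by level. The calculation has a -64.0 kcal/mol reaction energy in electronic energy between the separate, relaxed molecules of the two sides at B3LYP-D3(BJ)/def2-SVP in the gas phase. Next comes a -71.3 kcal/mol reaction energy in electronic energy between the separate, relaxed molecules of the two sides at PBE0-D3(BJ)/def2-SVP//B3LYP-D3(BJ)/def2-SVP in the gas phase. Last stands a -53.4 kcal/mol reaction energy in electronic energy between the separate, relaxed molecules of the two sides at PBE0-D3(BJ)/def2-TZVP//B3LYP-D3(BJ)/def2-SVP in the gas phase. Outside that comparison, ωB97M-V/def2-TZVP, which benchmarks usually find more accurate, gives this step a barrier of 24.5 kcal/mol and a reaction energy of -50.9 kcal/mol on the same geometries.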